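Ring of atoms where the bonds change, in `CC(C)(C)[S@:9]([S:6][CH3:8])=[O:1]>>[CH2:8]=[S:6].CC(C)(C)[S:9][OH:1]`: at the saddle point it has five members, H8, C8, S6, S9 and O1. As drawn, from left to right, this step is a syn elimination of a thiosulfinate over five centres, giving a thiocarbonyl compound and a sulfenic acid. The reactant `[CH3:8][S:6][S@:9](=[O:1])C(C)(C)C` has two sulfur atoms joined by S6-S9. S9 carries a tert-butyl group and the doubly bonded O1, and its configuration is drawn. S6 carries a methyl group, whose carbon C8 holds H8 and two further hydrogens. The H8-C8 bond breaks and H8-O1 forms. S6-S9 breaks as well. C8-S6 rises to a double bond, and S9-O1 drops to a single bond. New in `[CH2:8]=[S:6]`: C8 bears two hydrogens, and S6 bears nothing beyond C8. New in `CC(C)(C)[S:9][OH:1]`: O1 bears the former H8, a hydroxyl group on S9. The two barriers are taken from the reactant at its lowest located minimum; one level serves throughout, B3LYP-D3(BJ)/def2-SVP in the gas phase, for geometries and harmonic frequencies too; in this class one molecule passes through the saddle point. At absolute zero the vibrations still hold energy, the zero-point energy; its change up to the saddle point corrects the electronic barrier. This step's barrier: 18.1 kcal/mol in electronic energy, 15.0 kcal/mol with zero-point energy; the correction is -3.1 kcal/mol. 32 of this class's steps give a median correction of -3.6 kcal/mol; their middle four fifths span -3.7 kcal/mol to -3.3 kcal/mol; the step told here lies over that range. For a further step of the class: its electronic barrier less 3.6 kcal/mol, margin 0.3 kcal/mol: enough in at least four of five counted steps. What the median correction gives here, 14.5 kcal/mol, misses the computed 15.0 kcal/mol by 0.5 kcal/mol: outside the margin. The def2-SVP basis is too small for the bonds of oxidised sulfur. This step's electronic barrier is better taken from ωB97M-V/def2-TZVP, which on the same geometries gives 28.2 kcal/mol.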